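On seeing the structures, the forecaster thought of a four-centre addition of the hydrogen molecule across the carbon-carbon double bond of the cumulated chain. What can be read off the drawing without any calculation? Partner A is `[H][H]`, which bears Ha and Hb, and partner B is `CC1([CH:8]=[C:5]=N)CN1`, which bears C5 and C8. In the step C8-Ha forms, C5-Hb forms and Ha-Hb breaks. The small nitrogen-containing ring and its methyl group hang on the carbon next to C8, and the forecaster assumed that they would take no part in the transfer.

How high should the climb be? The forecaster reasoned that breaking the symmetric bond of the hydrogen molecule while two new bonds close in a small square would be costly. It reasoned that the cumulated chain should ease this somewhat, since the central carbon was thought to accept a hydride-like hydrogen readily. The forecaster judged that the gain of an ordinary imine would make the step release much energy. A barrier under that of a plain alkene was expected, yet one still very hard to cross.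

What should the saddle point look like? The forecaster pictured Hb attaching to C5 ahead of Ha attaching to C8, so that the C8-Ha distance would stay long. It thought that the Ha-Hb bond would already be clearly stretched from its resting length. With breaking advanced, making incomplete and much energy released, the forecaster concluded that the transition state would be central.

Now to what has to be known, item by item. The opening question is geometric: how distant is Ha from its carbon at the top of the path? The optimised saddle point, where the reacting atoms form a ring of four atoms, has C8-Ha measuring 1.69 Å at the transition state. On that distance, the forecast of 1.55 Å for C8-Ha was 0.14 Å too short, which counts as a hit. For scale, the bond ends as C8-Ha measuring 1.10 Å at the product end of the path.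

How much has the hydrogen molecule opened? It starts with Ha-Hb measuring 0.76 Å at the reactant end of the path, and the calculation finds Ha-Hb measuring 0.99 Å at the transition state. The forecast of 1.05 Å for Ha-Hb was 0.06 Å too long, which counts as a hit. The other new bond appears as C5-Hb measuring 1.40 Å.

Lengths alone do not say how much of each bond exists, and a convention is needed here: bond orders are Wiberg bond orders in the IAO basis and charges are IAO charges, at B3LYP-D3(BJ)/def2-SVP. By that count, C8-Ha has made 29% of its change in bond order at the transition state, while C5-Hb has made 50% of its change in bond order. For the bond of the hydrogen molecule, Ha-Hb has made 62% of its change in bond order. Averaging is the next thing to ask for: on average the three forming and breaking bonds stand at 47% of their change in bond order. Concerning where the saddle point lies along the path, the blind forecast that the transition state would be central holds: the transition state is central.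

Does charge move between the partners? In the computed structure partner A has given up 0.19 e of charge at the transition state.

What remains is the energy, and a convention must be fixed for it: the level is ωB97M-V/def2-TZVP//B3LYP-D3(BJ)/def2-SVP in the gas phase and the energies are given in electronic energy, unless something else is named; a barrier is counted from the complex of the two partners. Between its two ends the step has a reaction energy of -40.7 kcal/mol in electronic energy between the minima at the two ends of the path at ωB97M-V/def2-TZVP//B3LYP-D3(BJ)/def2-SVP in the gas phase. The climb itself is a barrier in electronic energy above the complex of the two partners at ωB97M-V/def2-TZVP//B3LYP-D3(BJ)/def2-SVP in the gas phase that comes to 64.4 kcal/mol. As to that height, the blind forecast of 60.0 kcal/mol for the barrier in electronic energy above the complex of the two partners at ωB97M-V/def2-TZVP//B3LYP-D3(BJ)/def2-SVP in the gas phase was 4.4 kcal/mol too low.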